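`CCO/[CH:5]=[CH:4]/[CH2:3][B:9](Cl)Cl>>CCO[C@@H:5]([CH:4]=[CH2:3])[B:9](Cl)Cl`

`C[Si](C)(C)/[CH:5]=[CH:4]/[CH2:3][B:9](Cl)Cl>>C[Si](C)(C)[C@H:5]([CH:4]=[CH2:3])[B:9](Cl)Cl`

The two reactions shown share their class: either one, taken from left to right as drawn, is a 1,3-borotropic shift of an allylboron compound.

The ethoxy member and the trimethylsilyl member share the same three-carbon chain, C3, C4 and C5, and the same boron atom B9 with its two chlorines. On the left-hand side of each reaction, B9 is attached to C3, the methylene carbon at one end of the chain, and C5 at the other end carries one hydrogen and the group that differs between the members. On the right-hand side, B9 is attached to C5, and C3 has become a bare methylene end, carrying nothing but its two hydrogens and C4. B9-C5 forms and B9-C3 breaks. C3-C4 rises to a double bond, and C4-C5 drops to a single bond. The one group changed is an ethoxy group, bonded through oxygen, in the ethoxy member, and a trimethylsilyl group, bonded through silicon, in the trimethylsilyl member. On the left-hand side that group sits on C5, an atom whose bonds change, with C4 and C3 between it and B9. On the right-hand side it sits on C5 again, and that carbon now holds B9 as well.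

Reaction energies are ranked with their signs, the more negative being the lower, and not ranked at 1.0 kcal/mol or less apart; in the solvent model no structure is relaxed again: reactants and products stand as optimised in the gas phase; the level B3LYP-D3(BJ)/def2-SVP and electronic energy are common to the four reaction energies; right-hand side less left-hand side, taken between the reactant and the product, each at its lowest located minimum: that is either member's reaction energy.

The ethoxy member has a reaction energy of 9.8 kcal/mol in the gas phase, the trimethylsilyl member one of -5.6 kcal/mol, so that the trimethylsilyl member lies 15.4 kcal/mol lower.

In a conductor-like polarizable continuum model of acetonitrile the ethoxy member shows a reaction energy of 9.7 kcal/mol, the trimethylsilyl member one of -5.9 kcal/mol: a difference of 15.6 kcal/mol, and the trimethylsilyl member lies lower.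

Run the trimethylsilyl member's reaction forwards and the ethoxy member's backwards, on paper: the energy of that exchange is the trimethylsilyl member's reaction energy less the ethoxy member's.

From the gas phase to the conductor-like model of acetonitrile, -0.1 kcal/mol is the shift of the ethoxy member's reaction energy and -0.3 kcal/mol that of the trimethylsilyl member's; with its sign, the difference is -15.4 kcal/mol before and -15.6 kcal/mol after the change, 0.2 kcal/mol apart.

Within the class (88 counted pairs from 89 reactions), signs aside, the median is 0.3 kcal/mol for a reaction energy's shift and 0.4 kcal/mol for a difference's change, and 0.7 kcal/mol bounds the change in eight pairs out of ten; ranking is possible in the gas phase for 69 pairs: in the conductor-like model of acetonitrile the ranking comes out the same in 68, opposite in none, too close to call in 1; this pair was itself counted.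

Looking ahead to the next pair of this class, the difference in the gas phase serves as the estimate in the conductor-like model of acetonitrile, to within 0.7 kcal/mol eight times out of ten; the lower member stays the lower in 68 of 69 pairs that can be ranked; single reaction energies are shifted no more than differences in this class: 0.3 kcal/mol against 0.4 kcal/mol in the median; the accuracy of the continuum model is not what these counts test.

The rule, applied to this pair, misses by 0.2 kcal/mol, within the 0.7 kcal/mol allowed; the trimethylsilyl member stays the lower member, in the gas phase and in the conductor-like model of acetonitrile.

How often such an estimate holds was counted on some computed cases of the class; for further cases it may hold less often.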